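`C[C:9]#[N+:6][O-:3].C[N:4]=[C:1]=O`

What does exchanging the methyl group on N4 for a 4-nitrophenyl group do to the barrier and to the transition state of this ring closure?

The methyl member is drawn as `C[C:9]#[N+:6][O-:3].C[N:4]=[C:1]=O>>C[c:9]1[n:6][o:3][c:1](=O)[n:4]1C`. Reading the two sides, C9-N4 forms, O3-C1 forms, C9-N6 drops from a triple to a double bond and N4-C1 drops to a single bond, so a five-membered ring closes. The 4-nitrophenyl member keeps `C[C:9]#[N+:6][O-:3]` and takes `O=[C:1]=[N:4]c1ccc([N+](=O)[O-])cc1` as its partner, and it ends in `C[c:9]1[n:6][o:3][c:1](=O)[n:4]1-c1ccc([N+](=O)[O-])cc1`. The one change in the structures is the group on N4. N4 is an atom that receives a new bond, C9-N4, so the group sits directly on a reacting atom. C1 is bonded to N4 and receives O3, so the other new bond forms next to the atom that carries the group.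

Three things are open. How high is the barrier in each member? How long is C9-N4 at each transition state, with the group on one of its atoms? And what of O3-C1, whose carbon stands next to that atom?

What follows is electronic energy at ωB97M-V/def2-TZVP on geometries from B3LYP-D3(BJ)/def2-SVP in the gas phase, with each barrier counted from the separated molecules, wherever nothing else is named. In the calculation, from the methyl member to the 4-nitrophenyl member the barrier in electronic energy above the separated molecules at ωB97M-V/def2-TZVP//B3LYP-D3(BJ)/def2-SVP in the gas phase goes down by 3.4 kcal/mol, from 21.3 kcal/mol to 17.9 kcal/mol.

At each transition state the reacting atoms form a ring of five atoms. By bond order is meant the Wiberg bond order in the IAO basis, at B3LYP-D3(BJ)/def2-SVP. Take C9-N4, the new bond at the atom that carries the group. C9-N4 at the transition state of the 4-nitrophenyl member, 2.26 Å, is longer than that bond at the transition state of the methyl member, 2.14 Å. On the scale of bond order, the share of its change in bond order that C9-N4 has made at the transition state of the methyl member, 22%, and that at the transition state of the 4-nitrophenyl member, 19%, are about the same.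

Now O3-C1, the new bond at the neighbouring carbon. O3-C1 at the transition state of the methyl member, 2.16 Å, is longer than that bond at the transition state of the 4-nitrophenyl member, 1.91 Å. On the same scale, the share of its change in bond order that O3-C1 has made at the transition state of the 4-nitrophenyl member, 34%, is larger than that at the transition state of the methyl member, 22%.

Within the methyl member the two new bonds can be set side by side: at the transition state of the methyl member, C9-N4 and O3-C1 are about equally far along. As for the place of the saddle point on the path, the transition state is early in both members.

The path ends at the finished ring of each member, and there the reaction energy in electronic energy between the separate, relaxed molecules of the two sides at ωB97M-V/def2-TZVP//B3LYP-D3(BJ)/def2-SVP in the gas phase for the methyl member, -60.0 kcal/mol, is lower than that for the 4-nitrophenyl member, -54.9 kcal/mol.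

Does the barrier go along with the C9-N4 distance at the transition state in this pair?

In this pair the lower barrier in electronic energy above the separated molecules at ωB97M-V/def2-TZVP//B3LYP-D3(BJ)/def2-SVP in the gas phase goes with the longer C9-N4 distance at the transition state.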